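`CC(C)(c1ccoc1)[C:5]#[CH:2].C[S:7][OH:4]`

Two bonds have to be made here, C2-H4 and C5-S7, and one has to be broken, O4-H4. Drawn out, the step is `CC(C)(c1ccoc1)[C:5]#[CH:2].C[S:7][OH:4]>>CC(C)(c1ccoc1)[C:5](=[CH2:2])[S@:7](C)=[O:4]`.

As drawn, from left to right, this step is a syn addition of a sulfenic acid to an alkyne over five centres, giving the vinyl sulfoxide.

Start with the alkyne `[CH:2]#[C:5]C(C)(C)c1ccoc1`. Its triple bond C2-C5 stands at the end of the chain: C2 carries one hydrogen, and C5 is joined to a carbon with two methyl groups and a ring of five atoms, one of them oxygen. The other partner, `C[S:7][OH:4]`, is a short chain: a methyl group on S7, then O4, then H4. In the drawn product `[CH2:2]=[C:5]([S@:7](C)=[O:4])C(C)(C)c1ccoc1`, the former H4 sits on C2, S7 sits on C5, and O4 stays on S7. C2 ends up as a methylene end with two hydrogens, and C2-C5 is a double bond. So H4 moves from O4 to C2, and S7 picks up C5 as a new neighbour. The sulfur-oxygen link is drawn single in the acid and double in the sulfoxide.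

A word on the numbers that come next. The level is B3LYP-D3(BJ)/def2-SVP in the gas phase and the energies are given in electronic energy, unless something else is named; a barrier is counted from the complex of the two partners. The bond orders are of Wiberg's kind, in the IAO basis.

Follow H4 and the gap from S7 to C5 along the path: in the calculation, the point at 25% of the stretch of the path in which the bonds change has an electronic energy at B3LYP-D3(BJ)/def2-SVP in the gas phase of 9.3 kcal/mol above the complex of the two partners, with 1.80 Å for C2-H4 (bond order 0.10), 2.64 Å for C5-S7 (0.13), 1.00 Å for O4-H4 (0.76).

What a planner wants next is the top of the climb. Where does the transition state lie? The transition state comes at 56% of the stretch of the path in which the bonds change. Judged by how far the bond changes have come, the transition state is early. In the calculation the climb to it comes out as a barrier of 14.5 kcal/mol at B3LYP-D3(BJ)/def2-SVP in the gas phase, in electronic energy, above the complex of the two partners. Beside that stands a barrier of 17.7 kcal/mol at ωB97M-V/def2-TZVP//B3LYP-D3(BJ)/def2-SVP in the gas phase, in electronic energy, above the complex of the two partners.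

H4 is the atom that leaves one partner for another. Do O4-H4 and C2-H4 change together, or one after the other? Along the path O4-H4 and C2-H4 change together. Along the path the bonds change in one stage. Where does each of them reach its midpoint? O4-H4 reaches half of its change at 59% of the stretch of the path in which the bonds change, and C2-H4 reaches half of its change at 60% of that stretch. And at the transition state, which of the two has come further? At the transition state, O4-H4 and C2-H4 are about equally far along.

C5-S7 is the other new bond. Where does it reach its midpoint? C5-S7 reaches half of its change at 57% of the stretch of the path in which the bonds change.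

Look again at H4, and at S7 and C5: the calculation shows that the point at 99% of the stretch of the path in which the bonds change has an electronic energy at B3LYP-D3(BJ)/def2-SVP in the gas phase of 10.3 kcal/mol below the complex of the two partners, with 1.10 Å for C2-H4 (bond order 0.89), 2.02 Å for C5-S7 (0.75), 1.96 Å for O4-H4 (0.05). From the point at 99% of that stretch the energy has 6.1 kcal/mol yet to fall to the minimum at the product end of the path. For the step as a whole the calculation has a -16.4 kcal/mol reaction energy at B3LYP-D3(BJ)/def2-SVP in the gas phase, in electronic energy, between the minima at the two ends of the path.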